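What could the forecaster see, and what not? It had the drawn structures, the list of changing bonds, the level and the medium. It had no number from any calculation.

The structures are quickly read. The reactant is `[H]/N=[CH:3]/[C:2](=[O:9])[NH:4]N`. In it C2 carries O9 and is bonded to both C3 and N4, while C3 and N4 share no bond. The products are `[O+:9]#[C-:2]` and `[H]/N=[CH:3]/[NH:4]N`. Between the two pictures N4-C3 forms, C2-C3 breaks and N4-C2 breaks. The three reacting atoms C2, C3 and N4 make a ring of three atoms at the saddle point.

What did the forecaster make of this? The forecaster pictured N4 bridging C2 and C3 at the transition state. It reasoned that the lone pair on the nitrogen should ease the bridging, and that the imine carbon could take up the new bond at a softened cost. Against this, the forecaster argued that the conjugation between N4 and the carbonyl group would be given up. It reasoned that two sigma bonds break while only one forms, so the barrier should be high. The forecaster thought that the lone pair and the imine would keep the barrier from being higher still. The forecaster judged bond making and bond breaking to be intertwined and the products not strongly downhill, so it expected a central transition state. In that transition state N4-C2 should be stretched but not cleaved, and N4-C3 should be about equally long.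

What must be known first? The geometry of the three-membered ring. The calculation gives lengths of 1.69 Å for N4-C3 and 1.74 Å for C2-C3 and 1.58 Å for N4-C2 at the transition state.

How far has each bond changed there? That question needs a definition of bond order: the charges are IAO charges and the bond orders are of Wiberg's kind, in the IAO basis, at B3LYP-D3(BJ)/def2-SVP on the data set's geometries. On the new bond: N4-C3 has made 51% of its change in bond order at the transition state. On the two bonds to C2: C2-C3 has made 38% of its change in bond order, and N4-C2 has made 36% of its change in bond order. The calculation states of this pair that at the transition state, C2-C3 and N4-C2 are about equally far along. For the three as a group, on average the three forming and breaking bonds stand at 42% of their change in bond order at the transition state. The calculation also gives a synchronicity of 0.89 at the transition state. The carbonyl bond is described by C2-O9 with a bond order of 1.93 at the transition state.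

How high is the saddle point? Before any energy the convention has to be fixed: the level is B3LYP-D3/TZVP in the gas phase and the energies are given in electronic energy, unless something else is named; a barrier is counted from the reactant as the data set optimised it on its own. The saddle point and the energies, at B3LYP-D3/TZVP, come from the RGD1 data set, which assigned the saddle point to this reaction with a trained classifier and reports no path followed from it at a DFT level; ours, on the data set's geometries, are the bond orders and charges, at B3LYP-D3(BJ)/def2-SVP. The calculation gives a barrier in electronic energy at B3LYP-D3/TZVP in the gas phase (above the reactant as the data set optimised it on its own) that comes to 83.0 kcal/mol. What do the two sides differ by? The calculation gives a 14.3 kcal/mol reaction energy in electronic energy at B3LYP-D3/TZVP in the gas phase (between the molecules of the two sides, each as the data set optimised it on its own). For the back reaction it gives a reverse barrier of 68.7 kcal/mol in electronic energy at B3LYP-D3/TZVP in the gas phase (above the separate products, each as the data set optimised it on its own).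

Now the verdicts, item by item. On the position of the saddle point: the blind forecast that the transition state would be central holds: the saddle point is central. On the forming bond: the blind forecast of 1.80 Å for N4-C3 at the transition state is 0.11 Å longer than the calculated value and counts as a hit. On the bond from nitrogen to the carbonyl carbon: the forecast of 1.82 Å for N4-C2 is 0.24 Å longer than the calculated value. On the barrier: the blind forecast of 57.0 kcal/mol for the barrier in electronic energy at B3LYP-D3/TZVP in the gas phase (above the reactant as the data set optimised it on its own) lies 26.0 kcal/mol under the calculated value.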